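In `C[C:5](=[O:9])[CH:10]=[C:8]=[O:4]` a methyl group and the oxygen O9 sit on C5, and C10, which carries a hydrogen, links C5 to the ketene carbon C8, whose oxygen is O4. In `FC[C:1]#[CH:6]` a fluoromethyl group sits on the alkyne carbon C1, and the other alkyne carbon, C6, carries a hydrogen. The two meet to give `C[c:5]1[o:9][c:1](CF)[cH:6][c:8](=[O:4])[cH:10]1`. O9-C1 and C8-C6 are the two new bonds. C5-C10 rises to a double bond, C1-C6 drops from a triple to a double bond, and O9-C5 and C10-C8 each drop to a single bond. The product has a six-membered ring with one oxygen in it. As drawn, from left to right, this step is a [4+2] cycloaddition of an alpha-oxoketene with an alkyne to a 4H-pyran-4-one.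

How high is the barrier of this step? What becomes of that number as the kind of energy changes, and what becomes of it when the count starts from another point? Where does the step lead?

In what comes, barriers are counted from the separated molecules; unless something else is named they are given in electronic energy, in the gas phase, at ωB97M-V/def2-TZVP//B3LYP-D3(BJ)/def2-SVP. On that footing the saddle point has a 20.6 kcal/mol barrier in electronic energy above the separated molecules at ωB97M-V/def2-TZVP//B3LYP-D3(BJ)/def2-SVP in the gas phase. Zero-point energy is the vibrational energy that a molecule keeps even in its lowest vibrational state. With this term the step has a 21.6 kcal/mol barrier in electronic energy with zero-point energy above the separated molecules at ωB97M-V/def2-TZVP//B3LYP-D3(BJ)/def2-SVP in the gas phase. The next kind is enthalpy, where the step shows a 21.1 kcal/mol barrier in enthalpy above the separated molecules at ωB97M-V/def2-TZVP//B3LYP-D3(BJ)/def2-SVP in the gas phase. Seen as a shift, going from electronic energy to enthalpy at B3LYP-D3(BJ)/def2-SVP in the gas phase moves the barrier, counted from the separated molecules, by 0.5 kcal/mol, which counts as about the same. Free energy comes next, and the saddle point stands at a 33.9 kcal/mol barrier in free energy (harmonic, 1 atm) above the separated molecules at ωB97M-V/def2-TZVP//B3LYP-D3(BJ)/def2-SVP in the gas phase. Seen as a shift, going from electronic energy to free energy (harmonic, 1 atm) at B3LYP-D3(BJ)/def2-SVP in the gas phase raises the barrier, counted from the separated molecules, by 13.3 kcal/mol. The Grimme treatment of the low modes brings a 34.5 kcal/mol barrier in free energy (low modes after Grimme, 1 atm) above the separated molecules at ωB97M-V/def2-TZVP//B3LYP-D3(BJ)/def2-SVP in the gas phase. The standard state is the remaining term of the series. With harmonic modes the step has a 32.0 kcal/mol barrier in free energy (harmonic, 1 M) above the separated molecules at ωB97M-V/def2-TZVP//B3LYP-D3(BJ)/def2-SVP in the gas phase, and with the Grimme treatment it has a 32.6 kcal/mol barrier in free energy (low modes after Grimme, 1 M) above the separated molecules at ωB97M-V/def2-TZVP//B3LYP-D3(BJ)/def2-SVP in the gas phase.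

All of these numbers start from the separated molecules. From a second zero the saddle point has a 25.3 kcal/mol barrier in electronic energy above the complex of the two partners at ωB97M-V/def2-TZVP//B3LYP-D3(BJ)/def2-SVP in the gas phase. In free energy it has a 28.6 kcal/mol barrier in free energy (harmonic, 1 M) above the complex of the two partners at ωB97M-V/def2-TZVP//B3LYP-D3(BJ)/def2-SVP in the gas phase. How far apart do the two zeros lie at the level of the optimisation? Counted from the complex of the two partners the barrier in electronic energy at B3LYP-D3(BJ)/def2-SVP in the gas phase is 6.4 kcal/mol higher than counted from the separated molecules. One caution: in a basis of this size each partner borrows the other's basis functions once the two are close, which lowers the complex and the transition state by a few kcal/mol against the separated molecules (basis-set superposition).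

Last comes where the step leads. The step has a reaction energy in electronic energy between the minima at the two ends of the path at ωB97M-V/def2-TZVP//B3LYP-D3(BJ)/def2-SVP in the gas phase that comes to -54.4 kcal/mol. The step also shows a reaction energy in electronic energy between the minima at the two ends of the path at B3LYP-D3(BJ)/def2-SVP in the gas phase that comes to -59.4 kcal/mol.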